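Good morning, everyone. Start with me at the reactant end of the path, where every bond still stands as you see it drawn on the left of this reaction: `CCC[C@@H](C)[CH:2]=[O+:8][BH3-:1]>>CCC[C@@H](C)[CH2:2][O:8][BH2:1]`.

Go through the left side atom by atom with me. You have boron B1 carrying three hydrogens, and one of those hydrogens is named H1. B1 is bonded to oxygen O8, and O8 is joined by a double bond to carbon C2. The drawing puts a formal minus charge on B1 and a formal plus charge on O8. C2 carries one hydrogen of its own and the open chain: its neighbour is a stereocentre bearing a methyl group and a propyl group.

Now compare the right side. C2 carries the former H1 as well as its own hydrogen, O8 has single bonds to C2 and to B1, B1 keeps two hydrogens, and you find no formal charges left anywhere. So you can write down the changes from the drawing alone. H1-C2 forms. B1-H1 breaks. C2-O8 drops to a single bond.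

As drawn, from left to right, this step is a hydride shift from boron to carbon in the Lewis adduct of a borane and a carbonyl compound.

Now you want the calculation, and you want its terms straight. What follows is electronic energy at B3LYP-D3(BJ)/def2-SVP in the gas phase wherever nothing else is named, with each barrier counted from the minimum at the reactant end of the path. The charges are IAO charges and the bond orders are of Wiberg's kind, in the IAO basis.

Three things stay open for you at this point: the place of the transition state, its height, and how far the bond changes have come there. Where does the transition state lie on the path? The transition state comes at 2% of the stretch of the path in which the bonds change. How high does it stand above your starting point? The calculation finds a barrier in electronic energy above the minimum at the reactant end of the path at B3LYP-D3(BJ)/def2-SVP in the gas phase that comes to 15.0 kcal/mol. Beside it stands a barrier in electronic energy above the minimum at the reactant end of the path at ωB97M-V/def2-TZVP//B3LYP-D3(BJ)/def2-SVP in the gas phase that comes to 13.4 kcal/mol. And how far have the bond changes come at that transition state? Judged by how far the bond changes have come at the transition state, 6% on average (under 40% early, over 60% late), the transition state is early; the per cent of the stretch says where it lies on the way, which is another measure. The path runs in one stage.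

Walk on along the path now, and keep your eye on the atom that moves. Take H1 and its bonds to C2 and B1: at 26% of the stretch of the path in which the bonds change the electronic energy at B3LYP-D3(BJ)/def2-SVP in the gas phase is 12.3 kcal/mol above the minimum at the reactant end of the path, with H1-C2 at 1.74 Å (bond order 0.22), B1-H1 at 1.30 Å (0.67).

Stay with H1 and look at the same two bonds, H1-C2 and B1-H1, once more: at 100% of that stretch the energy is -12.7 kcal/mol, with H1-C2 at 1.12 Å (bond order 0.88), B1-H1 at 2.02 Å (0.04).

The point at 100% of that stretch is not the path's end: its energy stands 24.3 kcal/mol above the minimum at the product end of the path. The step comes out with a reaction energy in electronic energy between the minima at the two ends of the path at B3LYP-D3(BJ)/def2-SVP in the gas phase that comes to -37.0 kcal/mol.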